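`N#Cc1ccc(-c2ccc[n:5][c:6]2[N:4]=[N+:3]=[N-:1])cc1`

The bonds to look at are N5-N1, C6-N4 and N3-N1, on this drawing: `N#Cc1ccc(-c2ccc[n:5][c:6]2[N:4]=[N+:3]=[N-:1])cc1>>N#Cc1ccc(-c2ccc[n:5]3[c:6]2[n:4][n:3][n:1]3)cc1`. The left side is an azide on a pyridine ring. C6 is the ring carbon next to the ring nitrogen N5, and it carries the chain N4, N3, N1. As drawn, N3 bears a plus charge and the end atom N1 a minus charge. The other carbon next to C6 carries a phenyl ring with a cyano group opposite the link; that whole group has no labelled atom, and none of its bonds changes. Nothing on the drawing breaks outright, and no atom leaves: the right side is an isomer of the left side. One bond forms. N5-N1 closes a new ring. Walk along the chain from N1 through N3 and N4 to C6 and on to N5, and you count four bonds, so the new link makes a five-membered ring of N5, C6, N4, N3 and N1. That ring is a tetrazole, and it shares N5 and C6 with the six-membered ring. N5 goes from two bonded neighbours to three, N1 from one to two. The drawn charges on N3 and N1 are gone on the right side. C6-N4, a single bond in the azide as drawn, gains double-bond character. N3-N1, a double bond as drawn on the left, drops in bond order. For a chemist planning with this compound, the question is a plain one: how high is the barrier between the open azide and the closed ring?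

Each number in a solvent rests on single points at the gas-phase geometries, in electronic energy at B3LYP-D3(BJ)/def2-SVP, and is set against the gas phase; the barrier is counted from the minimum at the reactant end of the path; up to 0.5 kcal/mol counts as about the same. The ring closure in the calculation has a barrier of 19.5 kcal/mol in the gas phase. Open azide and closed tetrazole are the same atoms in two arrangements. With the conductor-like model, acetonitrile lowers the barrier by 0.8 kcal/mol; toluene lowers it by 0.4 kcal/mol: the second counts as about the same as in the gas phase. With SMD, acetonitrile lowers the barrier by 1.6 kcal/mol; toluene lowers it by 1.0 kcal/mol. The closed ring holds four nitrogens, N1, N3, N4 and N5, and one carbon, C6. The two continuum models part most for acetonitrile: SMD gives a barrier 0.8 kcal/mol lower than the conductor-like model. The charges are IAO charges. The labelled atoms are the ring nitrogen N5, the ring carbon C6 and the three azide nitrogens N4, N3 and N1; at them N5-N1 forms, C6-N4 gains double-bond character and N3-N1 drops in bond order. At the transition state the labelled atoms bear 0.34 e less charge, signs aside, than at the reactant end of the path. Take 100 steps computed alike whose labelled atoms bear over 0.10 e less charge, signs aside, at the transition state: acetonitrile in the conductor-like model lowers the barrier in 31 of them, leaves it about the same in 35 and raises it in 34; this step is among the 31 with the lower barrier; in SMD acetonitrile lowers this step's barrier.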